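`C[CH2:5][CH:9]=O.N[CH:8](N)N`

The bonds to make and break, H8-C5, C8-C9, C8-H8 and C5-C9, all lie in `C[CH2:5][CH:9]=O.N[CH:8](N)N>>N[C:8](N)(N)[CH:9]=O.C[CH3:5]`. In this step a carbon-carbon bond forms, a carbon-hydrogen bond forms, a carbon-carbon bond breaks and a carbon-hydrogen bond breaks; the steps of its class, steps that start from two molecules, taken from a public data set and computed anew, all share this pattern of bonds between the same elements. The class takes in which changing bonds share an atom and leaves out all else in a structure; in size the members go up to 10 non-hydrogen atoms. One partner is propanal, `C[CH2:5][CH:9]=O`. Its C5 is the methylene carbon, bearing a methyl group and two hydrogens, and its C9 is the aldehyde carbon, bearing one hydrogen and a double bond to oxygen. The single bond C5-C9 between them breaks. The other partner is triaminomethane, `N[CH:8](N)N`. Its one carbon, C8, bears three amino groups and one hydrogen, H8, and C8-H8 breaks. H8-C5 forms on the methylene carbon, and C8-C9 forms between the triamino carbon and the aldehyde carbon. At the saddle point C5, C9, C8 and H8 stand in a ring of four atoms. The new bonds give triaminoacetaldehyde, `N[C:8](N)(N)[CH:9]=O`, where C8 bears the three amino groups and the aldehyde carbon C9, and ethane, `C[CH3:5]`, where C5 bears the methyl group and three hydrogens, the former H8 among them. Barriers from the separated molecules, in electronic energy, in the gas phase, on geometries optimised at B3LYP-D3(BJ)/def2-SVP. 79.2 kcal/mol at M06-2X/def2-TZVP, 80.9 kcal/mol at ωB97M-V/def2-TZVP: this step's barrier moves by +1.7 kcal/mol between the two. Among the 86 steps of its class computed alike the median move is +1.5 kcal/mol; between +0.8 kcal/mol and +1.9 kcal/mol lie eight of ten: this step lies inside that span. A next step of this class computed alike: its barrier at M06-2X/def2-TZVP plus the class's median, give or take 0.7 kcal/mol, is what to expect at ωB97M-V/def2-TZVP: it held in eight of ten or more of these steps. If nothing is added, this step's barrier at M06-2X/def2-TZVP is 1.7 kcal/mol off the one at ωB97M-V/def2-TZVP; the sum with the median, 80.7 kcal/mol, is 0.2 kcal/mol off, within the allowance. The 86 steps counted include this step.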